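`[H]/[N:3]=[C:6](/[C:9](C)=[CH:7]\C)[NH2:8]`

Student: What does an extra amino group on C7 do to the barrier for moving N8 from C6 to C7?

Start with the drawn structures. In the hydrogen member, `[H]/[N:3]=[C:6](/[C:9](C)=[CH:7]\C)[NH2:8]`, the amidine carbon C6 carries the imine nitrogen N3 and the amino nitrogen N8, and it is joined to C9. C9 bears a methyl group and is double-bonded to C7, which carries a methyl group and a hydrogen. In the amino member, `[H]/[N:3]=[C:6](/[C:9](C)=[C:7](\C)N)[NH2:8]`, that hydrogen on C7 is replaced by an amino group, and all other atoms stay as they are. The step is `[H]/[N:3]=[C:6](/[C:9](C)=[CH:7]\C)[NH2:8]>>C[CH:7]([C:9](C)=[C:6]=[NH:3])[NH2:8]`. The bond N8-C7 forms and C6-N8 breaks. C6, C9, C7 and N8 make up a four-membered ring at the transition state, with N3 outside it. The changed group therefore sits directly on an atom that receives a new bond.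

From the structures alone, the forecaster pictured N8 as a departing nucleophile and C7 as the carbon that would receive it with developing positive character. It reasoned that a nitrogen lone pair on C7 could feed into that deficiency. The forecaster thought that methyl and hydrogen alone would support it only weakly. It reasoned also that the amino group would stabilise the reactant through conjugation with the chain, and that this should offset part of the gain. On balance the forecaster expected the amino member to have the lower barrier, by a moderate margin.

A word on the energies: what follows is electronic energy at ωB97M-V/def2-TZVP on geometries from B3LYP-D3(BJ)/def2-SVP in the gas phase wherever nothing else is named, with each barrier counted from the minimum at the reactant end of the path. On the order of the two members, the blind forecast that the amino member would have the lower barrier holds: the barrier in electronic energy above the minimum at the reactant end of the path at ωB97M-V/def2-TZVP//B3LYP-D3(BJ)/def2-SVP in the gas phase for the amino member, 51.7 kcal/mol, is lower than that for the hydrogen member, 67.4 kcal/mol. In the calculation, the barrier in electronic energy above the minimum at the reactant end of the path at ωB97M-V/def2-TZVP//B3LYP-D3(BJ)/def2-SVP in the gas phase of the amino member lies 15.7 kcal/mol below that of the hydrogen member. The blind forecast of 4.0 kcal/mol for the gap by which the amino member would lie below the other, both barriers taken in electronic energy above the minimum at the reactant end of the path at ωB97M-V/def2-TZVP//B3LYP-D3(BJ)/def2-SVP in the gas phase, came out 11.7 kcal/mol too small.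

Now look at each saddle point. The group stands on C7. The bond to ask about next is the one that N8 makes to that carbon: C7-N8 at the transition state of the amino member, 1.82 Å, is shorter than N8-C7 at the transition state of the hydrogen member, 1.87 Å. Within the hydrogen member, C6-N8 at the transition state of the hydrogen member, 1.53 Å, is shorter than N8-C7, 1.87 Å. Within the amino member, C6-N8 at the transition state of the amino member, 1.54 Å, is shorter than C7-N8, 1.82 Å.

How far have the bonds come? For that question, the bond orders are of Wiberg's kind, in the IAO basis, at B3LYP-D3(BJ)/def2-SVP. By this count, at the transition state of the hydrogen member, N8-C7 is further along than C6-N8, and at the transition state of the amino member, C7-N8 is further along than C6-N8. Along the path, the transition state is central in both members. Setting the pair side by side, the two members are about the same in the C6-N8 distance, the mean share of their change in bond order that the two forming and breaking bonds have made and the synchronicity, all at the transition state.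

Where does the step end? Both products are ketenimines with N8 now on C7, `CC(=C=N)C(C)N` and `CC(=C=N)C(C)(N)N`, and the reaction energy in electronic energy between the minima at the two ends of the path at ωB97M-V/def2-TZVP//B3LYP-D3(BJ)/def2-SVP in the gas phase for the amino member, 21.3 kcal/mol, is higher than that for the hydrogen member, 19.4 kcal/mol.

As a check at the level of the geometries themselves, the optimised structures come to a 66.6 kcal/mol barrier in electronic energy above the minimum at the reactant end of the path at B3LYP-D3(BJ)/def2-SVP in the gas phase for the hydrogen member. The other comes to a 52.3 kcal/mol barrier in electronic energy above the minimum at the reactant end of the path at B3LYP-D3(BJ)/def2-SVP in the gas phase for the amino member.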